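Here is what I look at: `CO/[C:1](N)=[CH:5]\[NH2:6]>>CO[CH:1](N)[C-:5]=[NH2+:6]`, the first reaction, and `N/[CH:9]=[C:3](/N)[CH:8](O)[C:11](=O)O>>N[CH:9]([C:11](=O)O)/[C:3](N)=[CH:8]\O`, the second reaction. Do the two barriers keep their order and their distance from each other when I go from electronic energy all the way to free energy?

I leave the question open and read the structures. I start with the first reaction and its reactant, `CO/[C:1](N)=[CH:5]\[NH2:6]`. It is a chain with one carbon-carbon double bond, between C1 and C5. C1 carries a methoxy group and an amino group. C5 carries the hydrogen H5 and the amino nitrogen N6. Every atom is drawn neutral. Now the product, `CO[CH:1](N)[C-:5]=[NH2+:6]`. The former H5 sits on C1. I write that down as bonds: C1-H5 forms and C5-H5 breaks. The hydrogen moves to the neighbouring carbon. C1-C5 drops to a single bond. N6-C5 rises to a double bond. At the end C1 is a saturated carbon with four substituents: the methoxy group, the amino group, the former H5 and C5. C5 has two neighbours, C1 and N6, bears no hydrogen and is drawn with a negative charge. N6 keeps its two hydrogens and is drawn with a positive charge. That pair of formal charges is new; the reactant had none. At the transition state three of the four named atoms form a ring. I name them: C1, C5 and H5. N6-C5 lies outside that ring.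

Now the second reaction and its reactant, `N/[CH:9]=[C:3](/N)[CH:8](O)[C:11](=O)O`. Again there is one carbon-carbon double bond, here between C9 and C3. C9 carries an amino group and a hydrogen. C3 carries an amino group and is joined to C8. C8 is a saturated carbon with a hydroxyl group, a hydrogen and C11. C11 is the carbon of a carboxylic acid group. Then the product, `N[CH:9]([C:11](=O)O)/[C:3](N)=[CH:8]\O`. C11 now sits on C9. In bonds: C11-C9 forms and C8-C11 breaks. The whole carboxylic acid group travels from C8 to C9, with C3 in the middle. C8-C3 rises to a double bond. C3-C9 drops to a single bond. At the end C9 is the saturated carbon, with the amino group, the hydrogen and the carboxylic acid group. C8 is an alkene carbon that still bears its hydroxyl group. No atom is drawn with a charge on either side. At the transition state the reacting atoms form a ring of four atoms: C9, C3, C8 and C11.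

I set the two drawings next to each other. In each, one bond forms and one bond breaks. In each, a group leaves one carbon and lands on another carbon of the same molecule, and a double bond changes its place. Each reactant has amino groups on its alkene carbons. The differences are many. One migrating atom is a hydrogen, the other is a carbon with two oxygens on it. One shift goes to the adjacent carbon, the other goes across a three-carbon unit. One product is drawn with two formal charges, the other with none. The oxygen groups are a methoxy group here, a hydroxyl group and an acid there. Of all this I pick out one point to follow, and in the first reaction a hydrogen is among the atoms whose bonds form or break, in the second reaction none is; both start from one molecule and end as one.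

Now I need energies.

Each barrier is counted from the minimum at the reactant end of the path; all stand at ωB97M-V/def2-TZVP on geometries from B3LYP-D3(BJ)/def2-SVP in the gas phase. Zero-point and thermal terms come from the frequencies at B3LYP-D3(BJ)/def2-SVP, at 298.15 K. For the first reaction, in kcal/mol: 54.5 in electronic energy, 51.4 with zero-point energy, 51.2 as an enthalpy, 51.3 as a free energy (harmonic, 1 atm), 51.5 as a free energy (low modes after Grimme, 1 M). For the second reaction, in kcal/mol: 55.3 in electronic energy, 53.5 with zero-point energy, 53.1 as an enthalpy, 54.6 as a free energy (harmonic, 1 atm), 54.0 as a free energy (low modes after Grimme, 1 M).

I begin with the zero-point term, where zero-point energy shifts the first reaction's barrier by -3.1 kcal/mol and the second reaction's by -1.8 kcal/mol; 1.3 kcal/mol lies between the two steps, and the lower one is the first reaction's. Next I turn to the thermal terms, and here going from enthalpy to free energy (harmonic, 1 atm) moves the second reaction's barrier by +1.5 kcal/mol and the first reaction's by +0.1 kcal/mol: the second reaction's step is the higher by 1.4 kcal/mol. Where do the two zero-point steps lie among many computed reactions of their own sort? The first reaction's zero-point step, -3.1 kcal/mol, lies between the first and the last tenth of the 2,900 computed reactions from one molecule with a hydrogen among the atoms whose bonds form or break: median -3.7 kcal/mol, first and last tenth -5.5 kcal/mol and -2.6 kcal/mol. Among the 4,051 computed reactions from one molecule with no hydrogen among the atoms whose bonds form or break the zero-point step has a median of -1.8 kcal/mol and its first and last tenth at -3.3 kcal/mol and -0.8 kcal/mol: the second reaction's, -1.8 kcal/mol, lies between these two tenths. What does the change of standard state do?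

Moving the standard state from 1 atm to 1 M leaves both free-energy barriers as they are: in each reaction one species goes in and one saddle point comes out.

Back to my opening question. The calculation finds that in electronic energy the two barriers lie within 1.0 kcal/mol of each other; in free energy (low modes after Grimme, 1 M) the second reaction's is the higher by 2.5 kcal/mol. One thing is left to say, on pairs of this kind: the zero-point step is the lower where a hydrogen is among the atoms whose bonds form or break, as in 81 of 100 pairs of this kind.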